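In `CC(C)(C)/[CH:9]=[CH:2]/C(=[OH+])/[CH:8]=[CH:1]/Cl>>CC(C)(C)[C@@H:9]1[CH+:2]C(O)=[CH:8][C@H:1]1Cl`, a tert-butyl group sits on C9 and a chlorine atom on C1. C9 is double-bonded to C2 and C1 to C8, and C2 and C8 are both bonded to the protonated carbonyl carbon. Each of these four carbons carries one hydrogen.

As drawn, from left to right, this step is a Nazarov cyclisation.

One bond forms, C9-C1, and no bond is drawn as breaking. The product is drawn with a five-membered ring. In the drawing, C9-C2 drops to a single bond and C8-C1 drops to a single bond. The oxygen-bearing carbon takes a double bond to C8, the carbon-oxygen double bond drops to a single bond, and the formal positive charge passes from oxygen to C2.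

How far has the new bond come at the saddle point? Which of the two double bonds has given up more of its order there? Do the two substituted carbons take up charge on the way?

By bond order is meant the Wiberg bond order in the IAO basis, by charge the IAO charge, at B3LYP-D3(BJ)/def2-SVP. The optimised transition state has C9-C1 at 1.97 Å at the transition state, and the path ends with C9-C1 at 1.55 Å at the product end of the path. In the saddle-point structure the calculation has C9-C1 with a bond order of 0.50 at the transition state, beside C9-C2 with a bond order of 1.32 and C8-C1 with a bond order of 1.30. C9-C1 has covered 51% of the way to its product bond order. This is a central transition state, and the path runs in one stage. At the tert-butyl end the charges are 0.02 e on C9 at the reactant end of the path and -0.04 e on C9 at the transition state. At the chlorine end they are -0.06 e on C1 at the reactant end of the path and -0.09 e on C1 at the transition state.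

How high is the climb to this structure? What follows is free energy (harmonic, 1 M) at ωB97M-V/def2-TZVP on geometries from B3LYP-D3(BJ)/def2-SVP in the gas phase wherever nothing else is named, with each barrier counted from the reactant at its lowest located minimum. For the ring closure the calculation gives a barrier in free energy (harmonic, 1 M) above the reactant at its lowest located minimum at ωB97M-V/def2-TZVP//B3LYP-D3(BJ)/def2-SVP in the gas phase that comes to 23.2 kcal/mol. What does a continuum medium do to this climb? Going from the gas phase to the SMD (solvation model based on density) continuum model of toluene at B3LYP-D3(BJ)/def2-SVP, in electronic energy, lowers the barrier, counted from the reactant at its lowest located minimum, by 2.4 kcal/mol. Going from the gas phase to the SMD (solvation model based on density) continuum model of acetonitrile at B3LYP-D3(BJ)/def2-SVP, in electronic energy, lowers the barrier, counted from the reactant at its lowest located minimum, by 4.7 kcal/mol. And where does the step end? In the calculation it closes with a reaction energy of 12.3 kcal/mol in free energy (harmonic, 1 M) between the separate, relaxed molecules of the two sides at ωB97M-V/def2-TZVP//B3LYP-D3(BJ)/def2-SVP in the gas phase.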